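The first molecule, `C[N:1]=[O:8]`, carries a methyl group on N1, and N1 is joined to O8 by a double bond. The second, `N[C:3](=O)[OH:7]`, has at its centre the carbon C3, which bears an amino group, a carbonyl oxygen and the hydroxyl oxygen O7. In the product `C[N:1]([O:8][C:3](N)=O)[OH:7]` the hydroxyl group sits on N1, and O8 bridges N1 and C3.

Which bonds must change to get there? The hydroxyl oxygen leaves its carbon: C3-O7 breaks. It is taken up by nitrogen: N1-O7 forms. The carbon is taken up by the other oxygen: C3-O8 forms. The bond N1-O8 drops to a single bond. The amino group, the carbonyl oxygen and the methyl group stay where they are.

What shape does the saddle point have? The four reacting atoms N1, O8, C3 and O7 form a ring of four atoms at the transition state.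

How high is the climb to that ring, and how far does the answer depend on the level named with it? A convention comes before any energy: barriers are counted from the separated molecules; unless something else is named they are given in electronic energy, in the gas phase, at B3LYP-D3(BJ)/def2-SVP. That level is also the one at which the saddle point and the minima on both sides were optimised; each other level is a single point on those structures. The geometry's own level yields a barrier of 59.0 kcal/mol in electronic energy above the separated molecules at B3LYP-D3(BJ)/def2-SVP in the gas phase.

What does the same level give once its dispersion term is left out? The answer is a barrier of 62.7 kcal/mol in electronic energy above the separated molecules at B3LYP/def2-SVP//B3LYP-D3(BJ)/def2-SVP in the gas phase. Put as a shift, at B3LYP-D3(BJ)/def2-SVP, in electronic energy, the D3(BJ) dispersion term lowers the barrier, counted from the separated molecules, by 3.6 kcal/mol.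

What comes out at the next level by name? The single points there give a barrier of 68.7 kcal/mol in electronic energy above the separated molecules at M06-2X/def2-TZVP//B3LYP-D3(BJ)/def2-SVP in the gas phase. Against the geometry's own level, in electronic energy in the gas phase, the change from B3LYP-D3(BJ)/def2-SVP to M06-2X/def2-TZVP//B3LYP-D3(BJ)/def2-SVP raises the barrier, counted from the separated molecules, by 9.7 kcal/mol.

And at the remaining level? Here the calculation finds a barrier of 65.0 kcal/mol in electronic energy above the separated molecules at ωB97M-V/def2-TZVP//B3LYP-D3(BJ)/def2-SVP in the gas phase. Set beside the starting number, in electronic energy in the gas phase, the change from B3LYP-D3(BJ)/def2-SVP to ωB97M-V/def2-TZVP//B3LYP-D3(BJ)/def2-SVP raises the barrier, counted from the separated molecules, by 5.9 kcal/mol.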